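In `C[C:3](O)=[O:5].C/[CH:8]=[CH:1]\N>>C[C:3]1(O)[O:5][CH:8](C)[CH:1]1N` the bonds to be made are C3-C1 and O5-C8, while C1-C8 drops to a single bond and C3-O5 drops to a single bond. This step is classed by the bonds that change in it: a carbon-carbon bond forms, a carbon-oxygen bond forms, a carbon-carbon double bond becomes a single bond and a carbon-oxygen double bond becomes a single bond; the other members are steps that start from two molecules, taken from a public data set and computed anew, that share this pattern. The sorting looks at the changing bonds and at which of them share an atom, at nothing beyond in the molecules; the members hold up to 10 non-hydrogen atoms.

The molecule on the left is acetic acid. Its carboxyl carbon C3 carries a methyl group and a hydroxyl group besides the double bond to the carbonyl oxygen O5. The molecule on the right is a propenyl amine, an enamine with a primary amino group on its double bond. C8 carries a methyl group and one hydrogen, C1 carries the amino group and one hydrogen, and the methyl and amino groups stand cis across the double bond as drawn. Each molecule brings two neighbouring atoms to the step: C3 and O5 from the acid, C1 and C8 from the amine. The pairing joins the carboxyl carbon to the amino-bearing carbon and the carbonyl oxygen to the methyl-bearing carbon. The product is an oxetane, a saturated ring of four atoms. In that ring C3 is a saturated carbon bearing both the hydroxyl group and the methyl group, C1 bears the amino group and C8 bears the methyl group.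

Both barriers are electronic energies in the gas phase, counted from the separated molecules, on geometries from B3LYP-D3(BJ)/def2-SVP. Between M06-2X/def2-TZVP and ωB97M-V/def2-TZVP this step's barrier moves by -1.6 kcal/mol: from 65.4 kcal/mol to 63.8 kcal/mol. Of its class 193 steps are computed alike: for them that move has a median of -1.5 kcal/mol, and eight of ten lie between -2.3 kcal/mol and -0.9 kcal/mol: this step lies inside that span. Take the barrier at M06-2X/def2-TZVP of a next step computed alike and add the median of its class; the barrier at ωB97M-V/def2-TZVP should lie within 0.8 kcal/mol of that: the sum lay that near in eight of ten or more of the steps counted. Two distances for this step: 1.6 kcal/mol between its barriers at M06-2X/def2-TZVP and at ωB97M-V/def2-TZVP as they stand, 0.1 kcal/mol once the median is added (63.9 kcal/mol): the latter is within the allowance. This step belongs to the 193 steps counted.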